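A: How high is the barrier for this step?

B: Take the drawing first: `[Pd+:1]<-1<-2(<-[P:3](C)(CC[P:4]2(C)C)C)(<-[CH2:2]=[CH2:6]1)[c:5]1sc(cc1)-c1c(nc(o1)C)-c1ccc(cc1)S(=O)(=O)C>>[Pd+:1]<-1<-23(<-[c:5]4([cH]2cc(-c2c(nc(o2)C)-c2ccc(cc2)S(C)(=O)=O)s4)[CH2:6][CH2:2]3)<-[P:3](C)(CC[P:4]1(C)C)C`. Both geometries and energies stem from OrbMol v2, a neural network potential.

A: What sits on the metal?

B: At the start Pd1 holds bis(dimethylphosphino)ethane. Pd1 also carries a thiophene ring through C5 and an ethene through C2 and C6. That thiophene ring bears an oxazole, and the oxazole bears a methyl group and a phenyl ring with a methylsulfonyl group. The system is a cation with one charge, treated without a counterion. At the start the alkene already lies in the plane of the other ligands, and the cost of turning it from an upright form is not counted.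

A: And what happens on the metal?

B: The step is the shift of an aryl carbon from cationic palladium to a bound alkene. As drawn, C5-C6 forms, Pd1-C6 breaks, C2-C6 drops from a double to a single bond, Pd1-C2 goes from a dative to a single bond and Pd1-C5 loosens. The earlier and later steps of the cycle were not calculated. On Pd1, C5 lies opposite P3 at the start and C2 opposite P4 at the end; rearranged forms were not computed.

A: What was the forecast for it?

B: The forecaster was given the structures, the type of step, the method and a remark on the start, and no number. The forecaster took the compact, electron-rich diphosphine, with its methyl groups and narrow bite, to give little steric push, and it rested the barrier mainly on electronics. The positive charge made the alkene a good electrophilic partner, and little reorientation seemed needed. It judged the thienyl ring, with its electron-rich C5, an easier migrant than an alkyl group, as its pi system could keep contact with palladium during the shift, while the remote oxazole and sulfone groups only slightly reduced its donation. It therefore settled on a moderate barrier, in line with cationic palladium aryl insertions and perhaps a little under them. It pictured a saddle point with C5 still strongly attached to palladium while reaching for C6, at a fairly tight, mid-to-late carbon-carbon contact, and with Pd1-C5 stretched only slightly. For the overall energy it weighed a strong new carbon-carbon sigma bond and a metal-alkyl bond against the lost metal-alkene and metal-aryl bonds, and it let the thiophene's renewed contact with the metal recover only part of the vacant-site cost, given the strain of the chelate ring.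

A: What did the calculation find for the carbons that react?

B: In the starting form C5-C6 is 2.72 Å, at the top of the barrier 2.03 Å, in the final form 1.51 Å. In the starting form C2-C6 is 1.36 Å, at the top of the barrier 1.42 Å, in the final form 1.53 Å. In the starting form the angle C5-Pd1-C2 is 109°, at the top of the barrier 90°.

A: And around the metal?

B: Pd1-C5 passes from 2.05 Å in the starting form to 2.11 Å at the top of the barrier. At the top of the barrier Pd1-C6 reads 2.38 Å; it is 2.34 Å in the starting form and 2.73 Å in the final form. Pd1-C2 goes from 2.13 Å at the top of the barrier to 2.06 Å in the final form. Pd1-P3 goes from 2.34 Å through 2.28 Å at the top of the barrier to 2.23 Å. At the top of the barrier Pd1-P4 stands at 2.29 Å; it is 2.26 Å in the starting form and 2.37 Å in the final form.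

A: Where does the thiophene ring finish?

B: At the end the ring that moved is held side-on by Pd1, through C5 and a neighbouring carbon, drawn as two arrows.

A: How did the forecast saddle point do?

B: The guess of 2.03 Å for C5-C6 at the saddle point met the computed value. The guess of 2.09 Å for Pd1-C5 at the transition state turned out 0.02 Å too short.

A: And the energies?

B: OrbMol v2 imitates ωB97M-V/def2-TZVPD; a small network trained at this level on like steps corrected its electronic energies.

A: Then the barrier I asked about?

B: The measure is gas-phase electronic energy, from the starting form. The answer is a climb of 10.8 kcal/mol to the saddle point. The barrier comes from a single initial conformer. On the barrier the forecaster named 15.0 kcal/mol, which is 4.2 kcal/mol too high.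

A: And the whole step?

B: The second minimum sits 15.9 kcal/mol below the first. It faces a return barrier of 26.7 kcal/mol. On the end minus the start the forecaster named -14.0 kcal/mol, which is 1.9 kcal/mol too high.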